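`N#CC[C:2]#[N+:8][S-:5].C[C:7](c1cccnc1)=[CH2:3]`

What happens to the barrier of this cycloaddition when the methyl group on C2 of the nitrile sulfide is replaced by a cyanomethyl group?

Let us begin with the drawings. The two dipoles are `N#CC[C:2]#[N+:8][S-:5]` and `C[C:2]#[N+:8][S-:5]`, and each meets the same alkene, `[CH2:3]=[C:7](C)c1cccnc1`. In the alkene, C7 carries a methyl group and a pyridyl ring, while C3 is the bare methylene end. In the dipole, C2 carries the group that varies, N8 stands next to it, and S5 is the far end. Across the alkene, C2-C7 forms and S5-C3 forms, while C7-C3 drops to a single bond and C2-N8 drops to a double bond. The product is a five-membered ring, `C[C@@:7]1(c2cccnc2)[CH2:3][S:5][N:8]=[C:2]1CC#N` in the cyanomethyl case. The change therefore sits directly on an atom that gains a bond, and a methylene stands between C2 and the cyano group.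

From the structures, the forecaster reasoned that the cyanomethyl group would pull electron density from C2 through that methylene. It thought that both frontier orbitals of the dipole would lie lower. Donation from sulfur into the alkene should weaken somewhat, and acceptance at C2 from the alkene's occupied orbital should strengthen. The forecaster judged that this second effect would be the stronger one, and it expected the cyanomethyl member to have the lower barrier. The forecaster expected the methylene to attenuate the effect and the sulfur end to offset it in part, and it guessed a figure for the gap between the two barriers.

Energies are given in electronic energy at ωB97M-V/def2-TZVP//B3LYP-D3(BJ)/def2-SVP in the gas phase, unless something else is named, and a barrier is counted from the separated molecules. On the order of the two members, the blind forecast that the cyanomethyl member would have the lower barrier holds: the barrier in electronic energy above the separated molecules at ωB97M-V/def2-TZVP//B3LYP-D3(BJ)/def2-SVP in the gas phase for the cyanomethyl member, 5.7 kcal/mol, is lower than that for the methyl member, 8.6 kcal/mol. The blind forecast of 1.2 kcal/mol for the gap by which the cyanomethyl member would lie below the other, both barriers taken in electronic energy above the separated molecules at ωB97M-V/def2-TZVP//B3LYP-D3(BJ)/def2-SVP in the gas phase, came out 1.7 kcal/mol too small, which counts as a hit. From one member to the other, the barrier in electronic energy above the separated molecules at ωB97M-V/def2-TZVP//B3LYP-D3(BJ)/def2-SVP in the gas phase of the cyanomethyl member lies 2.9 kcal/mol below that of the methyl member.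

Now for the transition states. Bond orders are Wiberg bond orders in the IAO basis, at B3LYP-D3(BJ)/def2-SVP. The change sits on C2. Our questions go to C2-C7, then to S5-C3, and then to how evenly the two bonds form. Setting the members side by side, the two members are about the same in the mean share of their change in bond order that the two forming bonds have made, the share of its change in bond order that C2-C7 has made, the share of its change in bond order that S5-C3 has made and the synchronicity, all at the transition state. At the transition state of the cyanomethyl member, S5-C3 and C2-C7 are about equally far along. Along the path, the transition state is early in both members.

At the end of the step stands the ring, and the reaction energy in electronic energy between the separate, relaxed molecules of the two sides at ωB97M-V/def2-TZVP//B3LYP-D3(BJ)/def2-SVP in the gas phase for the cyanomethyl member, -55.6 kcal/mol, is lower than that for the methyl member, -47.7 kcal/mol. Finally, here are the barriers once more: the barrier in electronic energy above the separated molecules at B3LYP-D3(BJ)/def2-SVP in the gas phase for the methyl member, 4.1 kcal/mol, is higher than that for the cyanomethyl member, 0.9 kcal/mol.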